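Look first at what sits on the reacting atoms. The diene `[CH2:7]=[CH:9]/[CH:4]=[CH:1]/C` carries a methyl group on C1, while its other end, C7, is a plain methylene. The alkene `N#C/[CH:5]=[CH:8]/Cl` has a cyano group on C5 and a chlorine on C8. What has to happen? The new bonds C1-C5 and C7-C8 close a ring. C7-C9, C4-C1 and C8-C5 each drop to a single bond, and C9-C4 rises to a double bond. In the product `C[C@H]1C=CC[C@H](Cl)[C@H]1C#N` the methyl, cyano and chloro groups stand on three neighbouring ring carbons. At the transition state the reacting atoms form a ring of six atoms, and the approach treated is the endo one.

How high would you put the barrier with nothing but these drawings? The forecaster reasoned that the cyano group would pull density out of the alkene and that this should ease the climb compared with a plain alkene. It thought the chlorine would count for little. The forecaster judged that an alkene substituted at both carbons should make for a tight transition state. For the reaction energy it reasoned that two pi bonds would be traded for two sigma bonds, and it expected a clear release of energy.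

Now you need a convention before any number: energies are given in electronic energy at ωB97M-V/def2-TZVP//B3LYP-D3(BJ)/def2-SVP in the gas phase, unless something else is named, and a barrier is counted from the separated molecules. For this saddle point the calculation gives a 19.2 kcal/mol barrier in electronic energy above the separated molecules at ωB97M-V/def2-TZVP//B3LYP-D3(BJ)/def2-SVP in the gas phase. The blind forecast of 22.0 kcal/mol for the barrier in electronic energy above the separated molecules at ωB97M-V/def2-TZVP//B3LYP-D3(BJ)/def2-SVP in the gas phase came out 2.8 kcal/mol too high. And the energy of the whole step? It comes out as a -48.2 kcal/mol reaction energy in electronic energy between the separate, relaxed molecules of the two sides at ωB97M-V/def2-TZVP//B3LYP-D3(BJ)/def2-SVP in the gas phase. On that side of the ledger, the blind forecast of -40.0 kcal/mol for the reaction energy in electronic energy between the separate, relaxed molecules of the two sides at ωB97M-V/def2-TZVP//B3LYP-D3(BJ)/def2-SVP in the gas phase came out 8.2 kcal/mol too high.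

Is that barrier the only number you can quote for this saddle point? Keep the geometries and change the method: on the geometries optimised at B3LYP-D3(BJ)/def2-SVP, the saddle point's and those of the minima on both sides, the barrier in electronic energy above the separated molecules in the gas phase comes to 13.1 kcal/mol at B3LYP-D3(BJ)/def2-SVP, 12.5 kcal/mol at B3LYP-D3(BJ)/6-31G(d), 15.8 kcal/mol at M06-2X/6-311+G(d,p) and 19.2 kcal/mol at ωB97M-V/def2-TZVP. Take the shifts against the geometry's own level one at a time. With the other small basis, going from B3LYP-D3(BJ)/def2-SVP to B3LYP-D3(BJ)/6-31G(d)//B3LYP-D3(BJ)/def2-SVP, in electronic energy in the gas phase, moves the barrier, counted from the separated molecules, by 0.6 kcal/mol, which counts as about the same. With the other functional, going from B3LYP-D3(BJ)/def2-SVP to M06-2X/6-311+G(d,p)//B3LYP-D3(BJ)/def2-SVP, in electronic energy in the gas phase, raises the barrier, counted from the separated molecules, by 2.7 kcal/mol.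

What does a surrounding medium do? For toluene, going from the gas phase to a conductor-like polarizable continuum model of toluene at B3LYP-D3(BJ)/def2-SVP, in electronic energy, moves the barrier, counted from the separated molecules, by 0.0 kcal/mol, which counts as about the same. In its second description, going from the gas phase to the SMD (solvation model based on density) continuum model of toluene at B3LYP-D3(BJ)/def2-SVP, in electronic energy, moves the barrier, counted from the separated molecules, by 0.3 kcal/mol, which counts as about the same. For acetonitrile, going from the gas phase to a conductor-like polarizable continuum model of acetonitrile at B3LYP-D3(BJ)/def2-SVP, in electronic energy, moves the barrier, counted from the separated molecules, by 0.1 kcal/mol, which counts as about the same. Finally, going from the gas phase to the SMD (solvation model based on density) continuum model of acetonitrile at B3LYP-D3(BJ)/def2-SVP, in electronic energy, moves the barrier, counted from the separated molecules, by 0.3 kcal/mol, which counts as about the same.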